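`C[CH:5](C)[C:7](=O)NC[CH:1]=O`

How do C5 and H1 manage to swap places between C7 and C1?

Let us begin with the bonds that have to change in `C[CH:5](C)[C:7](=O)NC[CH:1]=O>>C[CH:5](C)[C:1](=O)CN[CH:7]=O`: C1-H1 breaks, C5-C7 breaks, C7-H1 forms and C5-C1 forms. It helps to keep those four labels in view, so take the two structures slowly.

In the reactant, `C[CH:5](C)[C:7](=O)NC[CH:1]=O`, C7 is the carbonyl carbon of the amide, and it carries C5, the carbon with the two methyl groups. C1 is the carbonyl carbon at the other end of the chain, and it carries H1. A nitrogen and a methylene group link C7 to C1, and those links stay in place. In the product, `C[CH:5](C)[C:1](=O)CN[CH:7]=O`, C5 stands on C1, now a ketone carbon, and the former H1 stands on C7, still the carbonyl carbon of an amide. Each of the two carbonyl carbons trades one partner for another: C7 gives up C5 and takes H1, while C1 gives up H1 and takes C5. At the transition state the reacting atoms form a ring of four atoms: C1, H1, C7 and C5.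

Two conventions will help you read the numbers. Energies are given in electronic energy at B3LYP-D3(BJ)/def2-SVP in the gas phase, unless something else is named, and a barrier is counted from the minimum at the reactant end of the path. Also, by bond order is meant the Wiberg bond order in the IAO basis.

Now walk along the path from the reactant end, with your eye on C5, C7, C1 and H1: 23% into the stretch of the path in which the bonds change, the electronic energy at B3LYP-D3(BJ)/def2-SVP in the gas phase stands at 59.1 kcal/mol above the minimum at the reactant end of the path; C7-H1 is 1.89 Å long (bond order 0.05), C5-C1 is 2.32 Å long (0.11), C1-H1 is 1.14 Å long (0.84), C5-C7 is 2.00 Å long (0.63). Along the path the bonds change in one stage.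

Where does the transition state lie? The transition state comes at 52% of the stretch of the path in which the bonds change. The four forming and breaking bonds have made 51% of their change in bond order at the transition state, on average: by that measure (under 40% early, over 60% late) it is central; where it lies on the way, in per cent of the stretch, is another measure.

How high is the barrier? The calculation gives a barrier of 90.5 kcal/mol in electronic energy above the minimum at the reactant end of the path at B3LYP-D3(BJ)/def2-SVP in the gas phase, and beside it a barrier of 95.8 kcal/mol in electronic energy above the minimum at the reactant end of the path at ωB97M-V/def2-TZVP//B3LYP-D3(BJ)/def2-SVP in the gas phase.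

And what do the four bonds look like at that saddle point? 52% into the stretch of the path in which the bonds change, the electronic energy at B3LYP-D3(BJ)/def2-SVP in the gas phase stands at 90.5 kcal/mol above the minimum at the reactant end of the path; C7-H1 is 1.39 Å long (bond order 0.39), C5-C1 is 2.10 Å long (0.40), C1-H1 is 1.35 Å long (0.45), C5-C7 is 2.23 Å long (0.28).

Next, watch H1 between C1 and C7: 76% into that stretch the energy stands at 63.6 kcal/mol; C7-H1 is 1.12 Å long (bond order 0.80), C5-C1 is 1.91 Å long (0.71), C1-H1 is 1.75 Å long (0.09), C5-C7 is 2.41 Å long (0.07).

At 76% of that stretch the path is not yet at its end: the energy there lies 64.1 kcal/mol above the minimum at the product end of the path. The step as a whole comes with a -0.5 kcal/mol reaction energy in electronic energy between the minima at the two ends of the path at B3LYP-D3(BJ)/def2-SVP in the gas phase.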